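In the step `C1=N[C@H]2[CH2:2][C@H:4]2[O:5]1>>C1=N[C@@H]([CH3:2])[C-:4]=[O+:5]1`, the bonds to be made and broken are these: C2-H4 has to form, and C4-H4 and C2-C4 have to break. By its class are meant the steps of two public data sets, computed anew, that share its pattern of bonds formed, broken and changed in order between the same elements.

One molecule stands on each side of the arrow, and no other species takes part. The reactant is a bicycle. Its five-membered ring holds O5, C4, an unlabelled methine carbon, the ring nitrogen and an unlabelled carbon that is doubly bonded to that nitrogen. This ring is fused, along the bond from C4 to the methine carbon, to a three-membered ring of carbon atoms. C2 is the methylene corner of the three-membered ring: it is bonded to C4 and to the methine carbon and carries two hydrogens. C4 has four neighbours: C2, the methine carbon, H4 and O5. O5 links C4 to the carbon of the carbon-nitrogen double bond, which carries one hydrogen. Neither ring bears any further substituent.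

In this step H4 leaves C4 for C2, C2-C4 breaks, and C4-O5 rises to a double bond. At the saddle point C2, C4 and H4, three of the four named atoms, form a three-membered ring of reacting atoms, and C4-O5 lies outside it. The product has lost the three-membered ring and keeps the five-membered one. New in it is a methyl group, built from C2, on the methine carbon. C4 now has two neighbours, bears no hydrogen and carries a formal negative charge, while O5 carries a formal positive charge.

On geometries from B3LYP-D3(BJ)/def2-SVP throughout: electronic energies in the gas phase, with barriers from the minimum at the reactant end of the path. The barrier of this step: 61.0 kcal/mol at M06-2X/def2-TZVP; 59.0 kcal/mol at ωB97M-V/def2-TZVP; the move, -2.0 kcal/mol. The class's own record, 223 steps computed alike: a median move of -0.8 kcal/mol, eight of ten from -2.2 kcal/mol to -0.2 kcal/mol: this step lies inside that span. In eight of ten or more of these steps the class's median, added to the barrier at M06-2X/def2-TZVP, gave the barrier at ωB97M-V/def2-TZVP to within 1.4 kcal/mol: on a next step of the class computed alike allow for that much. For this step the sum is 60.2 kcal/mol and the barrier at ωB97M-V/def2-TZVP 59.0 kcal/mol: 1.2 kcal/mol apart, within the allowance; without the median added the miss is 2.0 kcal/mol; this step is itself among the 223 steps counted.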